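Which bonds have to change in `N#Cc1ccc(/[C:2]([CH:5]=[CH2:1])=[CH:8]/[CH:9]=[CH:11]\[CH3:4])cc1>>N#Cc1ccc([C:2](=[CH:5]/[CH3:1])/[CH:8]=[CH:9]\[CH:11]=[CH2:4])cc1`, and what sits at the atoms that take part?

The bond H4-C4 has to break and the bond H4-C1 has to form. As drawn, from left to right, this step is a [1,7]-sigmatropic hydrogen shift.

Start with the reactant. It is an open-chain triene: the six carbons C1, C5, C2, C8, C9 and C11 form a chain, and three double bonds alternate with single bonds along it, at C5-C1, C8-C2 and C11-C9. C4 is a methyl carbon attached to C11, and H4 is one of its three hydrogens. C1 is the methylene end at the other end of the chain, with two hydrogens, and its neighbour C5 bears one hydrogen. C2 bears a benzene ring with a cyano group para to the chain. C8, C9 and C11 each bear one hydrogen. As drawn, C5 stands cis to C9 across the C8-C2 double bond, and C4 stands cis to C8 across the C11-C9 double bond.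

The hydrogen H4 passes from C4 to C1, and the chain's bonds change with it. C5-C1 drops to a single bond, as do C8-C2 and C11-C9. C2-C5, C9-C8 and C4-C11 each rise to a double bond. In the product, C1 is a methyl carbon that holds the former H4, and C4 is a new methylene end with two hydrogens.

B3LYP-D3(BJ)/def2-SVP, gas phase, for energies, geometries and harmonic frequencies alike; in this class one molecule passes through the saddle point, and both barriers count from the reactant at its lowest located minimum. A barrier with zero-point energy is the electronic barrier plus the change in the energy that vibrations retain at absolute zero. This step's barrier goes from 21.7 kcal/mol in electronic energy to 19.5 kcal/mol with zero-point energy: by -2.2 kcal/mol. In the 369 steps counted for this class the median correction is -2.6 kcal/mol, four in five from -3.0 kcal/mol to -2.2 kcal/mol; this step's correction lies at the upper end of that range. With 2.6 kcal/mol taken off, the electronic barrier met the barrier with zero-point energy within 0.4 kcal/mol in at least four of five counted steps; the same serves for a further step of the class. What the median correction gives here, 19.1 kcal/mol, misses the computed 19.5 kcal/mol by 0.4 kcal/mol: inside the margin.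

How often such an estimate holds was counted on some computed cases of the class; for further cases it may hold less often.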